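In `CC(C)(C)[C:8]([N:4](C)[SiH3:6])=[O:3]>>CC(C)(C)/[C:8](=[N:4]\C)[O:3][SiH3:6]`, a tert-butyl group sits on the carbonyl carbon C8, and the amide nitrogen N4 bears a methyl group and a silyl group. As drawn, from left to right, this step is a 1,3-shift of a silyl group from nitrogen to oxygen. The reactant is a tertiary amide. N4 has three bonds, to the methyl carbon, to Si6 and to C8, and it carries no hydrogen. C8 is bonded to the quaternary carbon of the tert-butyl group, which carries three methyl groups, to N4 and, by a double bond, to O3. O3 is the terminal atom of the carbonyl group and has C8 as its sole neighbour. Si6 bears three hydrogens and has N4 as its one other neighbour. Si6 and O3 are not bonded to each other in the reactant: the connection between them runs through N4 and C8. Neither structure carries a formal charge, and both contain the same atoms, which makes reactant and product isomers. One bond forms, one breaks, and two change their order. Si6-N4 breaks, and Si6-O3 forms. N4-C8 rises to a double bond, and C8-O3 drops to a single bond. In the product, a silyl imidate, O3 bears the silyl group, and N4 bears the methyl group as its one substituent beside the new double bond to C8. The three hydrogens remain on Si6, and the tert-butyl group remains on C8. Counted from the reactant at its lowest located minimum; in this class one molecule passes through the saddle point; all at B3LYP-D3(BJ)/def2-SVP in the gas phase, the geometries and harmonic frequencies too. Vibrations keep half a quantum each even at absolute zero: the zero-point energy; its change on the way to the saddle point goes into the barrier. 11.0 kcal/mol in electronic energy, 10.4 kcal/mol with zero-point energy: a correction of -0.6 kcal/mol. In the 104 reactions counted for this class the median correction is -0.5 kcal/mol, four in five from -0.8 kcal/mol to -0.3 kcal/mol. For a further reaction of the class: its electronic barrier less 0.5 kcal/mol, margin 0.3 kcal/mol: enough in at least four of five counted reactions. Here: 11.0 kcal/mol less 0.5 kcal/mol leaves 10.5 kcal/mol, against 10.4 kcal/mol computed: 0.1 kcal/mol apart, inside the margin.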